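`C1C[C:10]([CH-:2][N+:5](C2CC2)=[CH2:3])=[C:1]([CH3:4])C1`

Notes on this one, for later. C1 sits in a five-membered ring, double-bonded to its ring neighbour C10, and carries the methyl carbon C4. C10 carries C2, which has a formal negative charge and is bonded to N5. N5 has a formal positive charge, carries a cyclopropyl group and is double-bonded to the methylene carbon C3. The reaction as drawn: `C1C[C:10]([CH-:2][N+:5](C2CC2)=[CH2:3])=[C:1]([CH3:4])C1>>C1C/[C:10](=[CH:2]/[N:5](C2CC2)[CH3:3])[C:1](=[CH2:4])C1`. The step drawn here, read from left to right, is a [1,6] shift of hydrogen from a methyl group, cis to the dipole on the far carbon of the vinyl group, to the methylene end of a vinyl azomethine ylide, giving an N-methyl-1-aminodiene.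

Reading the two sides against each other, H4 moves from C4 to C3: H4-C3 forms and H4-C4 breaks. C4-C1 rises to a double bond and so does C10-C2, while C1-C10 drops to a single bond and so does N5-C3. The product has no formal charges.

The saddle point and the minima on both sides were optimised at B3LYP-D3(BJ)/def2-SVP; each other level here is a single point on those geometries. How high is the barrier to this hydrogen shift? How large is the reaction energy? And how far do these numbers differ from level to level?

Unless something else is named, an energy here is an electronic energy at B3LYP-D3(BJ)/def2-SVP in the gas phase and a barrier is counted from the reactant at its lowest located minimum. For the hydrogen shift the calculation has a barrier that comes to 5.5 kcal/mol in electronic energy above the reactant at its lowest located minimum at B3LYP-D3(BJ)/def2-SVP in the gas phase. The step as a whole comes with a reaction energy of -21.6 kcal/mol in electronic energy between the reactant and the product, each at its lowest located minimum at B3LYP-D3(BJ)/def2-SVP in the gas phase.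

Next in line is B3LYP/def2-SVP, the level with the dispersion term taken off. Here the step shows a barrier that comes to 7.0 kcal/mol in electronic energy above the reactant at its lowest located minimum at B3LYP/def2-SVP//B3LYP-D3(BJ)/def2-SVP in the gas phase. Its two ends are separated by a reaction energy of -21.0 kcal/mol in electronic energy between the reactant and the product, each at its lowest located minimum at B3LYP/def2-SVP//B3LYP-D3(BJ)/def2-SVP in the gas phase. At B3LYP-D3(BJ)/def2-SVP, in electronic energy, the D3(BJ) dispersion term lowers the barrier, counted from the reactant at its lowest located minimum, by 1.5 kcal/mol.

Now a change of basis set, to B3LYP-D3(BJ)/6-31G(d). This single point carries a barrier that comes to 5.7 kcal/mol in electronic energy above the reactant at its lowest located minimum at B3LYP-D3(BJ)/6-31G(d)//B3LYP-D3(BJ)/def2-SVP in the gas phase. For the two ends it has a reaction energy of -23.1 kcal/mol in electronic energy between the reactant and the product, each at its lowest located minimum at B3LYP-D3(BJ)/6-31G(d)//B3LYP-D3(BJ)/def2-SVP in the gas phase. From B3LYP-D3(BJ)/def2-SVP to B3LYP-D3(BJ)/6-31G(d)//B3LYP-D3(BJ)/def2-SVP the barrier, counted from the reactant at its lowest located minimum, moves by 0.2 kcal/mol: the two values count as about the same; both barriers are in electronic energy in the gas phase.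

Then a change of functional, to M06-2X/6-311+G(d,p). The saddle point here stands at a barrier that comes to 7.7 kcal/mol in electronic energy above the reactant at its lowest located minimum at M06-2X/6-311+G(d,p)//B3LYP-D3(BJ)/def2-SVP in the gas phase. The two ends come with a reaction energy of -25.6 kcal/mol in electronic energy between the reactant and the product, each at its lowest located minimum at M06-2X/6-311+G(d,p)//B3LYP-D3(BJ)/def2-SVP in the gas phase. From B3LYP-D3(BJ)/def2-SVP to M06-2X/6-311+G(d,p)//B3LYP-D3(BJ)/def2-SVP the barrier, counted from the reactant at its lowest located minimum, rises by 2.2 kcal/mol; both barriers are in electronic energy in the gas phase.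

Last on my list comes a barrier that comes to 8.5 kcal/mol in electronic energy above the reactant at its lowest located minimum at M06-2X/def2-TZVP//B3LYP-D3(BJ)/def2-SVP in the gas phase. Its two ends show a reaction energy of -24.9 kcal/mol in electronic energy between the reactant and the product, each at its lowest located minimum at M06-2X/def2-TZVP//B3LYP-D3(BJ)/def2-SVP in the gas phase. From B3LYP-D3(BJ)/def2-SVP to M06-2X/def2-TZVP//B3LYP-D3(BJ)/def2-SVP the barrier, counted from the reactant at its lowest located minimum, rises by 3.0 kcal/mol; both barriers are in electronic energy in the gas phase.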